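Look at what sits on the reacting atoms in `C1CC1[N+:6](=[CH2:4])[O-:7].C[C:5]#[C:1]C>>C[C:5]1=[C:1](C)[O:7][N:6](C2CC2)[CH2:4]1`. In the left molecule, N6 carries a cyclopropyl group, the methylene carbon C4 by a double bond, and the oxygen O7; N6 bears the formal positive charge and O7 the formal negative one. In the right molecule, C5 and C1 are joined by a triple bond, and each of them carries one methyl group.

Which bonds must change? C4-C5 forms and O7-C1 forms. C4-N6 drops to a single bond. C5-C1 is drawn triple on the left and double on the right. The product as drawn holds a five-membered ring of C4, C5, C1, O7 and N6, and the cyclopropyl group stays on N6. As drawn, from left to right, this step is a 1,3-dipolar cycloaddition of a nitrone to an alkyne.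

The saddle point of this step, with its reacting atoms in a ring of five, and the minima on both sides were optimised at B3LYP-D3(BJ)/def2-SVP. Every other level you meet here is a single point on those structures. So what can you ask? How high is the barrier, and how far does that number differ from level to level?

One convention comes ahead of any number: energies are given in electronic energy at B3LYP-D3(BJ)/def2-SVP in the gas phase and a barrier is counted from the separated molecules, unless something else is named. The step has a barrier that comes to 11.7 kcal/mol above the separated molecules, in electronic energy at B3LYP-D3(BJ)/def2-SVP in the gas phase. Now take the dispersion term away. The saddle point then stands at a barrier that comes to 18.8 kcal/mol above the separated molecules, in electronic energy at B3LYP/def2-SVP//B3LYP-D3(BJ)/def2-SVP in the gas phase. Put the dispersion term back and change the basis set: what do you get? The calculation has a barrier that comes to 15.8 kcal/mol above the separated molecules, in electronic energy at B3LYP-D3(BJ)/def2-TZVP//B3LYP-D3(BJ)/def2-SVP in the gas phase. And with a different functional and a different basis set, M06-2X/6-31G(d)? There the step shows a barrier that comes to 13.9 kcal/mol above the separated molecules, in electronic energy at M06-2X/6-31G(d)//B3LYP-D3(BJ)/def2-SVP in the gas phase.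

What about the two ends of the step, the ring on the right against the two molecules on the left? The computed energies assign the step a -48.0 kcal/mol reaction energy between the separate, relaxed molecules of the two sides, in electronic energy at B3LYP-D3(BJ)/def2-SVP in the gas phase. Beside it stands a -41.8 kcal/mol reaction energy between the separate, relaxed molecules of the two sides, in electronic energy at B3LYP/def2-SVP//B3LYP-D3(BJ)/def2-SVP in the gas phase. The next entry is a -41.8 kcal/mol reaction energy between the separate, relaxed molecules of the two sides, in electronic energy at B3LYP-D3(BJ)/def2-TZVP//B3LYP-D3(BJ)/def2-SVP in the gas phase. The last of the four is a -53.8 kcal/mol reaction energy between the separate, relaxed molecules of the two sides, in electronic energy at M06-2X/6-31G(d)//B3LYP-D3(BJ)/def2-SVP in the gas phase.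

Now set the barriers against the geometry's own level, in the same order. Start with the dispersion term. At B3LYP-D3(BJ)/def2-SVP, in electronic energy, the D3(BJ) dispersion term lowers the barrier, counted from the separated molecules, by 7.1 kcal/mol. Then the basis set: from B3LYP-D3(BJ)/def2-SVP to B3LYP-D3(BJ)/def2-TZVP//B3LYP-D3(BJ)/def2-SVP the barrier, counted from the separated molecules, rises by 4.1 kcal/mol; both barriers are in electronic energy in the gas phase. And for the change of functional and basis set, from B3LYP-D3(BJ)/def2-SVP to M06-2X/6-31G(d)//B3LYP-D3(BJ)/def2-SVP the barrier, counted from the separated molecules, rises by 2.2 kcal/mol; both barriers are in electronic energy in the gas phase.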